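`[H]/N=[C:1](N)\[C:3]([OH:9])=[CH:6]/O`

The central carbon C3 of the reactant carries the hydroxyl oxygen O9 and is joined by a double bond to C6, which bears one hydrogen and a second hydroxyl group; C3 is also joined to C1, which bears an imine nitrogen and an amino group: `[H]/N=[C:1](N)\[C:3]([OH:9])=[CH:6]/O>>[H]/N=[C:1](/N)[CH:6](O)/[C-:3]=[O+:9]\[H]`. In this step, as in every member of its class, a carbon-carbon bond forms, a carbon-carbon bond breaks, a carbon-oxygen single bond becomes a double bond and a carbon-carbon double bond becomes a single bond; the members are steps that start from one molecule, all from a public data set and recomputed here. Of a structure only the changing bonds, and which of them have an atom in common, decide on membership; 10 non-hydrogen atoms is the largest member's size. The reactant is a neutral open chain of three carbons, without a ring. In this step C1 shifts, with its two nitrogens, from C3 to the neighbouring C6: C1-C6 forms and C3-C1 breaks. C3-C6 drops to a single bond, and C3-O9 rises to a double bond. At the saddle point C1, C3 and C6 form a three-membered ring, and O9 lies outside it. In the product C6 is a saturated carbon that bears C1, C3, a hydroxyl group and a hydrogen. C3 has two neighbours, C6 and O9, and is drawn with a formal negative charge. O9 bears a hydrogen and a formal positive charge, and the molecule as a whole is neutral. Counted from the minimum at the reactant end of the path: electronic energies, gas phase, geometries from B3LYP-D3(BJ)/def2-SVP throughout. -0.4 kcal/mol: by so much this step's barrier moves from B3LYP/def2-SVP, 68.5 kcal/mol, to B3LYP-D3(BJ)/def2-SVP, 68.1 kcal/mol. In its class, 73 steps computed alike, the same change comes to -0.4 kcal/mol in the median and to between -0.9 kcal/mol and +0.3 kcal/mol in eight of ten: this step lies inside that span. In the median the class hardly moves, by -0.4 kcal/mol: what matters is the allowance; for a next step of this class computed alike, add the class's median to its barrier at B3LYP/def2-SVP and allow 0.7 kcal/mol either way for the barrier at B3LYP-D3(BJ)/def2-SVP: the sum lay that near in eight of ten or more of the steps counted. Left as it stands, this step's 68.5 kcal/mol at B3LYP/def2-SVP lies 0.4 kcal/mol from its barrier at B3LYP-D3(BJ)/def2-SVP; the class's median added gives a sum of 68.1 kcal/mol, 0.0 kcal/mol away: within the allowance. This step is one of the 73 steps counted.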